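Let us start with what is drawn on the board, the ester `C[CH:6](C)[C:2](C)([CH3:4])[O:10][CH:1]=[O:9]`. Its central carbon, C2, carries the ester oxygen O10, two methyl groups and an isopropyl group, and it bears no hydrogen of its own. The formyl carbon C1 sits between O10 and the carbonyl oxygen O9. Next to C2 we find two kinds of carbon that carry hydrogen: a methyl carbon and the methine carbon of the isopropyl group. That gives us a fork.

The methyl hydrogen path is drawn as `CC(C)[C@@:2](C)([CH3:4])[O:10][CH:1]=[O:9]>>CC(C)[C:2](C)=[CH2:4].[O:10]=[CH:1][OH:9]`. Here the methyl carbon is C4 and its departing hydrogen is H4. H4-O9 forms, H4-C4 breaks and C2-O10 breaks. C4-C2 rises to a double bond, O10-C1 rises to a double bond and C1-O9 drops to a single bond. The products are the alkene `C=C(C)C(C)C` and formic acid `O=CO`.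

The methine hydrogen path is drawn as `C[CH:6](C)[C:2](C)(C)[O:10][CH:1]=[O:9]>>C[C:6](C)=[C:2](C)C.[O:10]=[CH:1][OH:9]`. The labels change here: the methine carbon is C6 and its hydrogen is H6. H6-O9 forms, H6-C6 breaks, C2-O10 breaks and C6-C2 rises to a double bond, while the formyl unit changes as it did on the other path. The alkene is now `CC(C)=C(C)C`, with four methyl groups on its double bond, and formic acid leaves again. In both paths the reacting atoms form a ring of six atoms at the transition state. The two paths differ only in the carbon that gives up its hydrogen.

Now to what one would expect from these structures alone. The forecaster reasoned that H6-C6 would be the weakest carbon-hydrogen bond in the molecule. It reasoned that the four alkyl groups on the new double bond would stabilise the forming alkene. It thought that the two methyl groups on C6 would also ease the stretch of C2-O10 by feeding electron density toward C2. It reasoned that the methyl hydrogen path would gain nothing of that kind. The forecaster expected a penalty from the methyl groups on C6 moving close to those on C2, and it judged that this penalty would narrow that advantage. The forecaster expected that the methine hydrogen path would have the lower barrier, and it expected a definite gap in that direction.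

Energies are given in electronic energy at ωB97M-V/def2-TZVP//B3LYP-D3(BJ)/def2-SVP in the gas phase, unless something else is named, and a barrier is counted from the reactant at its lowest located minimum. As for the direction, the blind forecast that the methine hydrogen path would have the lower barrier does not hold: the barrier in electronic energy above the reactant at its lowest located minimum at ωB97M-V/def2-TZVP//B3LYP-D3(BJ)/def2-SVP in the gas phase on the methine hydrogen path, 46.0 kcal/mol, is higher than that on the methyl hydrogen path, 43.0 kcal/mol. The blind forecast of 3.0 kcal/mol for the gap by which the methine hydrogen path would lie below the other, both barriers taken in electronic energy above the reactant at its lowest located minimum at ωB97M-V/def2-TZVP//B3LYP-D3(BJ)/def2-SVP in the gas phase, came out 6.0 kcal/mol too large.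

Now we walk each path to its transition state. Bond orders are Wiberg bond orders in the IAO basis, at B3LYP-D3(BJ)/def2-SVP. On the methyl hydrogen path the optimised structure has H4-O9 at 1.39 Å and H4-C4 at 1.26 Å and C2-O10 at 2.22 Å at the transition state of the methyl hydrogen path. Where does the breaking carbon-oxygen bond stand beside the two bonds to H4? At the transition state of the methyl hydrogen path, C2-O10 is further along than H4-O9, and at the transition state of the methyl hydrogen path, H4-C4 is less advanced than C2-O10.

On the methine hydrogen path we read H6-O9 at 1.44 Å and H6-C6 at 1.24 Å and C2-O10 at 2.21 Å at the transition state of the methine hydrogen path. We ask the same of the two bonds to H6. C2-O10 is further along than H6-O9 at the transition state of the methine hydrogen path, and at the transition state of the methine hydrogen path, H6-C6 is less advanced than C2-O10.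

Now we set the two saddle points side by side. The transition state is central in both paths. The two paths are about the same in the C2-O10 distance, the mean share of their change in bond order that the three forming and breaking bonds have made and the synchronicity, all at the transition state.

Back to the two barriers: the barrier in electronic energy above the reactant at its lowest located minimum at ωB97M-V/def2-TZVP//B3LYP-D3(BJ)/def2-SVP in the gas phase of the methine hydrogen path lies 3.0 kcal/mol above that of the methyl hydrogen path. The methyl hydrogen path is favoured over the methine hydrogen path, of the paths computed. What about the two sides of the reaction as a whole? The reaction energy in electronic energy between the separate, relaxed molecules of the two sides at ωB97M-V/def2-TZVP//B3LYP-D3(BJ)/def2-SVP in the gas phase on the methyl hydrogen path, 18.4 kcal/mol, and that on the methine hydrogen path, 17.8 kcal/mol, are about the same. Finally, the pair of barriers once again: the barrier in electronic energy above the reactant at its lowest located minimum at B3LYP-D3(BJ)/def2-SVP in the gas phase on the methine hydrogen path, 40.8 kcal/mol, is higher than that on the methyl hydrogen path, 38.7 kcal/mol.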